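`CC(C)/[CH:1]=[S+:2]/[O-:4].c1csc([CH:9]=[CH2:8])n1`

The question is what happens to the barrier and the exo transition state of the cycloaddition of `CC(C)/[CH:1]=[S+:2]/[O-:4]` to an alkene when the group on C9 is a thiazol-2-yl group in place of a methyl group.

In `CC(C)/[CH:1]=[S+:2]/[O-:4]` the carbon C1 carries an isopropyl group and is double-bonded to S2, which in turn carries O4. The alkene has a methylene end, C8, and a substituted end, C9. C9 carries the thiazol-2-yl group in `[CH2:8]=[CH:9]c1nccs1` and the methyl group in `[CH2:8]=[CH:9]C`. The two new bonds are C1-C9 and O4-C8, while C9-C8 and C1-S2 each drop to a single bond, so a five-membered ring closes through C1, S2, O4, C8 and C9. The varied group thus sits on an atom that gains a bond.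

The forecaster reasoned that C1 would be the nucleophilic end of the dipole (probably a mistake, as in a sulfine that end is normally the oxygen), and that the alkene would react better with a group on C9 able to accept electron density. A methyl group was thought to be a weak donor without conjugation. The forecaster argued that the ring nitrogen of the thiazol-2-yl group would make it withdraw electrons. It reasoned that the ring's pi system would conjugate with the alkene and would lower the empty orbital of that partner. The forecaster expected the thiazol-2-yl member to have the lower barrier, and it guessed a figure for the gap.

The level is ωB97M-V/def2-TZVP//B3LYP-D3(BJ)/def2-SVP in the gas phase and the energies are given in electronic energy, unless something else is named; a barrier is counted from the separated molecules. On the direction of the effect, the blind forecast that the thiazol-2-yl member would have the lower barrier holds: the barrier in electronic energy above the separated molecules at ωB97M-V/def2-TZVP//B3LYP-D3(BJ)/def2-SVP in the gas phase for the methyl member, 22.5 kcal/mol, is higher than that for the thiazol-2-yl member, 17.9 kcal/mol. In the calculation, the barrier in electronic energy above the separated molecules at ωB97M-V/def2-TZVP//B3LYP-D3(BJ)/def2-SVP in the gas phase of the thiazol-2-yl member lies 4.6 kcal/mol below that of the methyl member. The size is the next matter. The blind forecast of 3.0 kcal/mol for the gap by which the thiazol-2-yl member would lie below the other, both barriers taken in electronic energy above the separated molecules at ωB97M-V/def2-TZVP//B3LYP-D3(BJ)/def2-SVP in the gas phase, came out 1.6 kcal/mol too small, which counts as a hit.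

Now the two transition states. By bond order is meant the Wiberg bond order in the IAO basis, by charge the IAO charge, at B3LYP-D3(BJ)/def2-SVP. The transition state is early in both members.

The varied group stands on C9. The next bond to ask about is C1-C9. In the optimised structures, C1-C9 at the transition state of the methyl member, 2.23 Å, is shorter than that bond at the transition state of the thiazol-2-yl member, 2.33 Å. The other forming bond is O4-C8, at the methylene end. Here the calculation finds that O4-C8 at the transition state of the methyl member, 2.15 Å, is longer than that bond at the transition state of the thiazol-2-yl member, 1.97 Å. Within the methyl member, at the transition state of the methyl member, C1-C9 and O4-C8 are about equally far along.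

The charges on the alkene carbons C9 and C8 come next. The charge on C9 at the transition state of the thiazol-2-yl member, -0.21 e, is more negative than that at the transition state of the methyl member, -0.15 e, and the charge on C8 at the transition state of the methyl member, -0.20 e, is more negative than that at the transition state of the thiazol-2-yl member, -0.16 e. The dipole's oxygen O4 comes then. The charge on O4 at the transition state of the methyl member, -0.70 e, is more negative than that at the transition state of the thiazol-2-yl member, -0.66 e.

Then the end of the step. For the closed ring, the reaction energy in electronic energy between the separate, relaxed molecules of the two sides at ωB97M-V/def2-TZVP//B3LYP-D3(BJ)/def2-SVP in the gas phase for the methyl member, -35.3 kcal/mol, is lower than that for the thiazol-2-yl member, -34.2 kcal/mol. On the geometry side, the barrier in electronic energy above the separated molecules at B3LYP-D3(BJ)/def2-SVP in the gas phase for the thiazol-2-yl member, 5.6 kcal/mol, is lower than that for the methyl member, 11.6 kcal/mol.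

Does the O4-C8 distance at the transition state go along with the barrier here?

In this pair the lower barrier in electronic energy above the separated molecules at ωB97M-V/def2-TZVP//B3LYP-D3(BJ)/def2-SVP in the gas phase goes with the shorter O4-C8 distance at the transition state.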